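The bonds at stake belong to the reaction `CO[CH:6]=[C:1]=O.C1CO[CH:4]=[CH:9]C1>>CO[C@@H:6]1[C:1](=O)[C@H:4]2OCCC[C@@H:9]12`: C6-C9 and C1-C4 have to be made, while C6-C1 and C4-C9 each drop to a single bond. As drawn, from left to right, this step is a [2+2] cycloaddition of a ketene with an alkene to a cyclobutanone.

The reacting unit of the ketene is a chain of C6, C1 and the carbonyl oxygen, with a double bond from C1 to each of its two neighbours. C1 bears no hydrogen. C6 bears one hydrogen and a methoxy group, whose oxygen is bonded directly to C6. The alkene is a six-membered ring of five carbons and one oxygen, and its one double bond lies between C4 and C9. C4 bears one hydrogen and is bonded to the ring oxygen. C9 bears one hydrogen and is bonded to a ring methylene group, the beginning of a chain of three methylene groups that runs round to the ring oxygen.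

The connectivity as drawn joins the central ketene carbon C1 to the oxygen-bearing C4, and the methoxy-bearing C6 to C9. New in the product is a four-membered ring of C1, C6, C9 and C4, which shares the C4-C9 bond with the six-membered ring. C1 is now a ring ketone carbon, and C6, C4 and C9 are each drawn with a defined configuration, each bearing one hydrogen and the group it brought into the reaction.

Gas phase, electronic energies, barriers from the separated molecules; the geometries come from B3LYP-D3(BJ)/def2-SVP. This step's barrier is 18.8 kcal/mol at M06-2X/def2-TZVP and 19.0 kcal/mol at ωB97M-V/def2-TZVP: it moves by +0.2 kcal/mol. For that change the class's median is +0.1 kcal/mol over 86 steps computed alike; eight of ten lie between -0.5 kcal/mol and +0.5 kcal/mol; this step lies inside that span. The class's median move, +0.1 kcal/mol, is small: what counts on a next step of this class computed alike is the allowance: the barrier at M06-2X/def2-TZVP with the median added came within 0.6 kcal/mol of the barrier at ωB97M-V/def2-TZVP in eight of ten or more of these steps. On this step itself 18.8 kcal/mol with the median added gives 18.9 kcal/mol, 0.1 kcal/mol from the 19.0 kcal/mol at ωB97M-V/def2-TZVP: within that allowance.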